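Reacting atoms and their neighbours come straight from the drawing: `O=c1o[cH:1][c:6](C(F)(F)F)[cH:5][cH:2]1.CCOC(=O)[C:4]#[CH:7]>>CCOC(=O)[C:4]1=[CH:7][C@@H:1]2OC(=O)[C@H:2]1[CH:5]=[C:6]2C(F)(F)F`. As drawn, from left to right, this step is a Diels-Alder reaction of a 2-pyrone with an alkyne. The pyrone `O=c1o[cH:1][c:6](C(F)(F)F)[cH:5][cH:2]1` is a six-membered ring with an ester link built into it: a ring oxygen and a carbonyl carbon, bonded to one another, plus four ring carbons in the row C1, C6, C5, C2. C1 bears a hydrogen and is bonded to the ring oxygen. C2 bears a hydrogen and is bonded to the carbonyl carbon. C6 carries the trifluoromethyl group and stands between C1 and C5, and C5 bears a hydrogen. The alkyne `CCOC(=O)[C:4]#[CH:7]` has two ends that differ: C4 carries the ethyl ester group, and C7 is the terminal carbon with its hydrogen. The pairing of ends, as drawn: the ester-bearing C4 bonds to C2, next to the ring carbonyl, and C7 bonds to C1, next to the ring oxygen. Two bonds form, C2-C4 and C1-C7. Within the pyrone's carbon row, C2-C5 drops to a single bond, C6-C1 drops to a single bond, and C5-C6 rises to a double bond. C4-C7, drawn triple in the alkyne, is drawn double in the product `CCOC(=O)[C:4]1=[CH:7][C@@H:1]2OC(=O)[C@H:2]1[CH:5]=[C:6]2C(F)(F)F`. What is new there is a bicycle with C1 and C2 as its bridgeheads, each now a saturated carbon with a hydrogen and three ring bonds. Three bridges link them: C4-C7, C5-C6 and the intact lactone unit of oxygen and carbonyl. The geometries come from B3LYP-D3(BJ)/def2-SVP; the barriers, electronic energies in the gas phase, count from the separated molecules. Between B3LYP-D3(BJ)/def2-SVP and B3LYP-D3(BJ)/def2-TZVP this step's barrier moves by +4.4 kcal/mol: from 14.5 kcal/mol to 18.9 kcal/mol. In its class, 77 steps computed alike, the same change comes to +3.7 kcal/mol in the median and to between +3.1 kcal/mol and +4.6 kcal/mol in eight of ten: this step lies inside that span. Add the class's median to a barrier at B3LYP-D3(BJ)/def2-SVP: in eight of ten or more of these steps the sum lay within 0.9 kcal/mol of the barrier at B3LYP-D3(BJ)/def2-TZVP; on a next step of the class allow for as much. This step's own sum, 18.2 kcal/mol, misses its barrier at B3LYP-D3(BJ)/def2-TZVP by 0.7 kcal/mol: within the allowance; without the median added the miss is 4.4 kcal/mol; this step is itself among the 77 steps counted.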